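Start with what the drawings allow, and claim nothing beyond them. One reactant is `[CH:7]#[N+:6][NH-:3]`, a chain of three heavy atoms: C7 carries one hydrogen, N6 in the middle bears a formal positive charge, and N3 bears a formal negative charge and one hydrogen. The other reactant is `CC(=O)c1ccc([C:9]#[C:1]C)cc1`. Its triple bond joins C1 and C9. C1 carries a methyl group, and C9 carries a benzene ring with an acetyl group in the para position. The two ends of each reactant differ, so two pairings are possible. What has to be known, then, is which atom goes to which, and what each pairing asks of the molecules.

The pairing of C7 with C9 and of N3 with C1 is path 2: `[CH:7]#[N+:6][NH-:3].CC(=O)c1ccc([C:9]#[C:1]C)cc1>>CC(=O)c1ccc(-[c:9]2[cH:7][n:6][nH:3][c:1]2C)cc1`. Here C7-C9 and N3-C1 form, and the product is `CC(=O)c1ccc(-[c:9]2[cH:7][n:6][nH:3][c:1]2C)cc1`, with the methyl group on the ring carbon next to N3. The pairing of C7 with C1 and of N3 with C9 is path 1: `[CH:7]#[N+:6][NH-:3].CC(=O)c1ccc([C:9]#[C:1]C)cc1>>CC(=O)c1ccc(-[c:9]2[nH:3][n:6][cH:7][c:1]2C)cc1`. Here C7-C1 and N3-C9 form, and the product is `CC(=O)c1ccc(-[c:9]2[nH:3][n:6][cH:7][c:1]2C)cc1`, with the aryl ring on the carbon next to N3. On either path C7, N6, N3, C1 and C9 end up in one five-membered ring.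

What can be said of the two barriers from structures alone? The drawings hold no energy, so anything drawn from them is a forecast that needs testing. The forecaster reasoned that the carbon end of the dipole would be the reactive terminus and would form its bond ahead of the nitrogen end. It reasoned that the acetyl-bearing ring would polarize the triple bond and make C1 the electrophilic end. It argued that C9 could pass charge into the ring until N3 closed the cycle. The forecaster thought that path 2 would leave charge on C1 with nothing to stabilize it, and that it would bring N3 and the methyl group into the same region. The forecaster expected that path 1 would have the lower barrier.

For energies, unless something else is named, barriers are counted from the complex of the two partners and given in electronic energy, in the gas phase, at ωB97M-V/def2-TZVP//B3LYP-D3(BJ)/def2-SVP. The blind forecast that path 1 would have the lower barrier does not hold: the barrier in electronic energy above the complex of the two partners at ωB97M-V/def2-TZVP//B3LYP-D3(BJ)/def2-SVP in the gas phase on path 1, 14.9 kcal/mol, and that on path 2, 15.1 kcal/mol, are about the same.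

How wide is the gap itself? The barrier in electronic energy above the complex of the two partners at ωB97M-V/def2-TZVP//B3LYP-D3(BJ)/def2-SVP in the gas phase of path 2 and that of path 1 lie 0.2 kcal/mol apart, which counts as about the same, and path 1 and path 2 lie too close to name a winner.

Can the two transition states still be told apart? Charges and bond orders need defining before they are asked about: charges are IAO charges and bond orders are Wiberg bond orders in the IAO basis, at B3LYP-D3(BJ)/def2-SVP. How far has each path come at its saddle point? The transition state is early in both paths. The two paths are about the same in the mean share of their change in bond order that the two forming bonds have made, the charge on C7 and the charge on N3, all at the transition state.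

That leaves what differs. Do the two new bonds keep pace with each other? The synchronicity at the transition state of path 1, 0.83, is smaller than that at the transition state of path 2, 0.95. Bond by bond, C7-C9 and N3-C1 are about equally far along at the transition state of path 2.

The carbons of the former triple bond come next. Path 1 shows a charge of -0.04 e on C1 at the transition state of path 1 and a charge of -0.06 e on C9. Path 2 shows a charge of -0.09 e on C9 at the transition state of path 2 and a charge of 0.00 e on C1. The forecaster's guess that this path would leave charge on C1 does not hold at the transition state.

What of the far end of each path, where the two products lie? The reaction energy in electronic energy between the minima at the two ends of the path at ωB97M-V/def2-TZVP//B3LYP-D3(BJ)/def2-SVP in the gas phase on path 1, -103.6 kcal/mol, is higher than that on path 2, -104.9 kcal/mol.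

One check remains: what does the geometry's own level give? Path 1 has a 13.7 kcal/mol barrier in electronic energy above the complex of the two partners at B3LYP-D3(BJ)/def2-SVP in the gas phase on path 1. Path 2 has a 14.3 kcal/mol barrier in electronic energy above the complex of the two partners at B3LYP-D3(BJ)/def2-SVP in the gas phase on path 2.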